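The forecaster had before it the two drawn structures, the list of bonds that change, and the method to be used. It had no energy, no geometry and no bond order from the calculation.

What do the structures say? The reactant `C=[C:8]1O[CH:6]=[CH:5][C:4]1=[O:9]` is a five-membered ring that holds one oxygen, carries a methylene group on C8 and a carbonyl group at C4. The product `C=[C:8]1O[CH:6]1[CH:5]=[C:4]=[O:9]` is a three-membered ring made of C8, the ring oxygen and C6, and C6 bears a chain of C5, C4 and O9. C8-C4 breaks and C8-C6 forms. C8 therefore lets go of one ring carbon and takes hold of another. C4-C5 rises to a double bond, and C6-C5 drops to a single bond.

How high should the barrier be? The forecaster reasoned that a conjugated ring with a ketone is given up for a small ring and a reactive cumulated chain, so that the step would cost energy. It argued that such a shift of C8 across the ring is awkward in orbital terms, which should add to the climb. The forecaster thought that the ring oxygen and the methylene group on C8 would help that carbon to bridge between C4 and C6, and that this help should keep the climb within bounds.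

Where should the saddle point lie? The forecaster expected it to look like the product, since the step was thought to cost so much energy. It expected the old bond to be stretched a long way there, and it expected the new bond to be made in good part yet still longer than in a finished small ring.

Now the geometry. The optimised saddle point has a C8-C6 distance of 1.68 Å at the transition state, against a C8-C6 distance of 1.44 Å at the product end of the path. The blind forecast of 1.90 Å for C8-C6 at the transition state was 0.22 Å too long.

The bond that is given up starts from a C8-C4 distance of 1.51 Å at the reactant end of the path, and the saddle point shows a C8-C4 distance of 1.93 Å at the transition state. On this distance, the forecast of 2.25 Å for C8-C4 was 0.32 Å too long.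

How far have the two bonds come? A word on the measures: the bond orders are of Wiberg's kind, in the IAO basis and the charges are IAO charges, at B3LYP-D3(BJ)/def2-SVP. By these measures, C8-C6 has made 57% of its change in bond order at the transition state, and C8-C4 has made 55% of its change in bond order. As to the place of the saddle point on the path, the blind forecast that the transition state would be late does not hold: the transition state is central.

What remains is the energy. For all that comes next, barriers are counted from the minimum at the reactant end of the path; unless something else is named they are given in electronic energy, in the gas phase, at ωB97M-V/def2-TZVP//B3LYP-D3(BJ)/def2-SVP. The products lie at a 38.6 kcal/mol reaction energy in electronic energy between the minima at the two ends of the path at ωB97M-V/def2-TZVP//B3LYP-D3(BJ)/def2-SVP in the gas phase. The climb to the saddle point comes out as an 86.4 kcal/mol barrier in electronic energy above the minimum at the reactant end of the path at ωB97M-V/def2-TZVP//B3LYP-D3(BJ)/def2-SVP in the gas phase. The blind forecast of 55.0 kcal/mol for the barrier in electronic energy above the minimum at the reactant end of the path at ωB97M-V/def2-TZVP//B3LYP-D3(BJ)/def2-SVP in the gas phase was 31.4 kcal/mol too low.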